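In the diazo compound `CC(=O)[CH:2]=[N+:1]=[N-:8]`, C2 carries an acetyl group and one hydrogen and is bonded to N1, which is bonded to the terminal N8; N1 has a formal positive charge and N8 a formal negative charge. In the alkyne `c1ccc(C[C:6]#[CH:3])nc1`, C3 is the terminal carbon and bears a hydrogen, while C6 bears a methylene group that links it to the pyridine ring, at the ring carbon next to the ring nitrogen. The two molecules react as drawn: `CC(=O)[CH:2]=[N+:1]=[N-:8].c1ccc(C[C:6]#[CH:3])nc1>>CC(=O)[C@H:2]1[N:1]=[N:8][CH:3]=[C:6]1Cc1ccccn1`. As drawn, from left to right, this step is a 1,3-dipolar cycloaddition of a diazo compound to an alkyne.

Two bonds form, C2-C6 and N8-C3, and they close a five-membered ring of C2, N1, N8, C3 and C6 in the product. C2-N1 drops to a single bond. C6-C3, a triple bond in the alkyne, is drawn as a double bond in the product. The acetyl group stays on C2, and the methylene group stays on C6, with the pyridine ring at its other end.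

The saddle point and the minima on both sides were optimised at B3LYP-D3(BJ)/def2-SVP. At the saddle point the reacting atoms form a ring of five atoms, and the non-reacting carbonyl group on C2 is s-trans. How high is the barrier on these structures, and how far does its value differ from level to level? The setting, unless another is named: electronic energy, B3LYP-D3(BJ)/def2-SVP, the gas phase, with a barrier measured from the separated molecules.

Three further levels are single points on the same structures. For the first of these, set against B3LYP-D3(BJ)/def2-SVP, B3LYP/def2-SVP//B3LYP-D3(BJ)/def2-SVP raises the barrier, counted from the separated molecules, by 8.3 kcal/mol; both barriers are in electronic energy in the gas phase. The second has the same functional name and a different basis set; here, set against B3LYP-D3(BJ)/def2-SVP, B3LYP/6-31G(d)//B3LYP-D3(BJ)/def2-SVP raises the barrier, counted from the separated molecules, by 7.3 kcal/mol (this shift includes the effect of dropping the dispersion correction); both barriers are in electronic energy in the gas phase. The third has a different functional and a different basis set; here, set against B3LYP-D3(BJ)/def2-SVP, M06-2X/def2-TZVP//B3LYP-D3(BJ)/def2-SVP raises the barrier, counted from the separated molecules, by 8.4 kcal/mol; both barriers are in electronic energy in the gas phase.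

What, then, are the barriers themselves? The level of the optimisation gives a barrier of 13.0 kcal/mol at B3LYP-D3(BJ)/def2-SVP in the gas phase, in electronic energy, above the separated molecules. The first single point comes to a barrier of 21.3 kcal/mol at B3LYP/def2-SVP//B3LYP-D3(BJ)/def2-SVP in the gas phase, in electronic energy, above the separated molecules. The second yields a barrier of 20.3 kcal/mol at B3LYP/6-31G(d)//B3LYP-D3(BJ)/def2-SVP in the gas phase, in electronic energy, above the separated molecules. The third yields a barrier of 21.4 kcal/mol at M06-2X/def2-TZVP//B3LYP-D3(BJ)/def2-SVP in the gas phase, in electronic energy, above the separated molecules.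

What energy separates the two reactants from the ring product? The level of the optimisation gives a reaction energy of -49.8 kcal/mol at B3LYP-D3(BJ)/def2-SVP in the gas phase, in electronic energy, between the separate, relaxed molecules of the two sides. The first single point comes to a reaction energy of -42.4 kcal/mol at B3LYP/def2-SVP//B3LYP-D3(BJ)/def2-SVP in the gas phase, in electronic energy, between the separate, relaxed molecules of the two sides. The second yields a reaction energy of -45.0 kcal/mol at B3LYP/6-31G(d)//B3LYP-D3(BJ)/def2-SVP in the gas phase, in electronic energy, between the separate, relaxed molecules of the two sides. The third yields a reaction energy of -44.4 kcal/mol at M06-2X/def2-TZVP//B3LYP-D3(BJ)/def2-SVP in the gas phase, in electronic energy, between the separate, relaxed molecules of the two sides.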